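In `c1ccc([C:5]2=[CH:2][CH2:9][CH2:8][CH:4]=[CH:3]2)nc1.Cl[C:11]#[CH:10]>>c1ccc(-[c:5]2[cH:3][cH:4][cH:8][cH:9][cH:2]2)nc1.Cl[CH:11]=[CH2:10]`, a pyridyl group sits on C5 of the six-membered carbon ring, and C5 carries the ring double bond C5-C2. C2 is joined to C9, so the pyridyl group stands two bonds from C9 and three bonds from C8, the two neighbouring ring carbons that give up hydrogen. On the other partner, chlorine sits on C11, while C10 bears a hydrogen of its own. The step drawn here, read from left to right, is a transfer of two hydrogens from a cyclohexadiene to an alkyne, drawn as one step. Four bonds to hydrogen are involved: H9-C9 and C8-H8 break, H9-C10 and H8-C11 form. H9 thus ends on C10, and H8 ends on C11, the carbon that bears the chlorine. In `[cH:8]1[cH:4][cH:3][c:5](-c2ccccn2)[cH:2][cH:9]1`, C9 and C8 each keep one hydrogen, and C9-C8 gains double-bond character. C10-C11, drawn triple in `C#CCl`, is drawn double in `C=CCl`.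

How high does the saddle point of this transfer lie, and how far does that number depend on the level of theory? The saddle point and the minima on both sides were optimised at B3LYP-D3(BJ)/def2-SVP, and each other level is a single point on those geometries. From here on, what follows is electronic energy at B3LYP-D3(BJ)/def2-SVP in the gas phase, with each barrier counted from the separated molecules, wherever nothing else is named. At the level of the geometries, the step has a barrier that comes to 21.7 kcal/mol above the separated molecules, in electronic energy at B3LYP-D3(BJ)/def2-SVP in the gas phase. Between the two sides of the equation, the calculation finds a reaction energy of -61.2 kcal/mol between the separate, relaxed molecules of the two sides, in electronic energy at B3LYP-D3(BJ)/def2-SVP in the gas phase.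

The next level keeps the basis set and removes the dispersion term. This single point yields a barrier that comes to 26.9 kcal/mol above the separated molecules, in electronic energy at B3LYP/def2-SVP//B3LYP-D3(BJ)/def2-SVP in the gas phase. For the two sides of the step, it yields a reaction energy of -61.2 kcal/mol between the separate, relaxed molecules of the two sides, in electronic energy at B3LYP/def2-SVP//B3LYP-D3(BJ)/def2-SVP in the gas phase. What does the dispersion term contribute to the barrier? At B3LYP-D3(BJ)/def2-SVP, in electronic energy, the D3(BJ) dispersion term lowers the barrier, counted from the separated molecules, by 5.2 kcal/mol.

The last level replaces both the functional and the basis set, and its dispersion term stays in place. On the same structures, the step now has a barrier that comes to 22.5 kcal/mol above the separated molecules, in electronic energy at PBE0-D3(BJ)/def2-TZVP//B3LYP-D3(BJ)/def2-SVP in the gas phase. Its two sides are separated by a reaction energy of -59.7 kcal/mol between the separate, relaxed molecules of the two sides, in electronic energy at PBE0-D3(BJ)/def2-TZVP//B3LYP-D3(BJ)/def2-SVP in the gas phase. What separates this barrier from the one at the level of the geometries? Set against B3LYP-D3(BJ)/def2-SVP, PBE0-D3(BJ)/def2-TZVP//B3LYP-D3(BJ)/def2-SVP moves the barrier, counted from the separated molecules, by 0.8 kcal/mol: the two values count as about the same; both barriers are in electronic energy in the gas phase. Outside that comparison, ωB97M-V/def2-TZVP, which benchmarks usually find more accurate, gives this step a barrier of 32.9 kcal/mol and a reaction energy of -56.9 kcal/mol on the same geometries.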